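Look with me at what the forecaster had in front of it: `O=c1oc2c(cc1NC(C[N:1](Cc1cccnc1)CCC[CH2:9][Br:6])=O)cccc2>>C1C[CH2:9][N+:1](Cc2cccnc2)(CC(Nc2cc3ccccc3oc2=O)=O)C1.[Br-:6]`. What was its first thought? The forecaster reasoned that the lone pair on N1 would attack C9 from the back side and that bromide would leave. The change drawn is a displacement of bromide by an amine of the same chain, which closes a ring.

What should that cost? The forecaster argued that a neutral molecule would become a quaternary ammonium cation paired with bromide. It reasoned that nothing around the molecule would help with this separation of charge, so the cost should be felt in the barrier. Several features should lower the barrier. Bromide should be a good leaving group, C9 should be open to attack, and the four-carbon tether should place N1 well for ring closure. The forecaster judged N1 somewhat less nucleophilic because of the groups it carries. The large substituents should help to stabilize the developing dipole. The amide hydrogen might reach the departing bromide, and that contact would lower the barrier. The reactant might enjoy contacts of its own, which would offset part of that gain. From all this the forecaster concluded on one figure for the barrier.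

And the transition state? The forecaster reasoned that C9-Br6 would have to stretch a great deal before ionic attraction could compensate. It pictured a late, ion-pair-like geometry for both changing bonds.

Now to the calculation: counting starts at the starting minimum, with gas-phase electronic energy, except where stated. A neural network potential named OrbMol v2 supplied coordinates and energies.

How high is the barrier? The calculation comes out with a 27.8 kcal/mol barrier. The blind forecast of 21.0 kcal/mol for the barrier lies 6.8 kcal/mol under the calculated value. For the step as a whole you get a reaction energy of -2.3 kcal/mol, from the first minimum to the last, where the products stay together as an ion pair. The path started from a single initial conformer.

How far have the two bonds come at the transition state? GFN2-xTB provided the Wiberg bond orders. Here you find N1-C9 with a bond order of 0.36 at the saddle point, beside C9-Br6 with a bond order of 0.53.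

What about the lengths? Take the bond that breaks: the optimised structures have a C9-Br6 length of 1.95 Å at the start of the path, and then C9-Br6 at 2.51 Å at the transition state. The guess of 2.60 Å for C9-Br6 is 0.09 Å longer than the calculated value. Now the bond that forms, where you read N1-C9 at 1.51 Å at the path's product end, and then N1-C9 at 1.98 Å in the transition state. The forecast of 2.05 Å for N1-C9 is 0.07 Å longer than the calculated value. The potential was built to copy ωB97M-V with def2-TZVPD.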